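`OCC[CH:8]1[CH2:9][O:7][CH2:3]1`

Of the bonds C8-C9, O7-C3, C8-C3 and C9-O7 in `OCC[CH:8]1[CH2:9][O:7][CH2:3]1>>[O:7]=[CH2:9].OCC[CH:8]=[CH2:3]`, which must break, which must gain order, and how high is the barrier of the step? The class of this step gathers steps that start from one molecule, drawn from two public data sets and recomputed at one level, in each of which, as here, a carbon-carbon bond breaks, a carbon-oxygen bond breaks, a carbon-carbon single bond becomes a double bond and a carbon-oxygen single bond becomes a double bond. Membership goes by the changing bonds and by which of them share an atom, not by what else the molecule bears; the largest member has 9 non-hydrogen atoms. The reactant `OCC[CH:8]1[CH2:9][O:7][CH2:3]1` is an oxetane, a saturated ring of four atoms. In this ring, O7 links the methylene carbons C3 and C9, and C8 closes the ring by joining those same two carbons. C8 is the one substituted ring carbon: besides its hydrogen it bears a chain that runs through two methylene carbons to a hydroxyl group. C3 and C9 each carry two hydrogens, and O7 is an ether oxygen with no partner outside the ring. C8-C9 breaks and O7-C3 breaks, and these two ring bonds share no atom. At the saddle point the reacting atoms C3, C8, C9 and O7 form a ring of four atoms. C8-C3 rises to a double bond, the new alkene of the alcohol `[CH2:3]=[CH:8]CCO`, where C8 now bears one hydrogen and the chain and C3 is a methylene end. C9-O7 rises to a double bond, the carbonyl group of formaldehyde `[CH2:9]=[O:7]`, where C9 bears two hydrogens and O7 has C9 as its sole partner. One level throughout, B3LYP-D3(BJ)/def2-SVP, geometries and harmonic frequencies included; 298.15 K, an ideal gas at 1 atm; in this class one molecule passes through the saddle point; each barrier is taken from the minimum at the reactant end of the path. To the electronic barrier are added the changes in zero-point energy and thermal enthalpy and the entropy term, which is minus the temperature times the change in entropy. This step's barrier: 67.3 kcal/mol in electronic energy, 63.0 kcal/mol in free energy; the correction is -4.3 kcal/mol. A lone molecule gives up neither its translation nor much of its rotation on the way up, so the entropy term stays small: -0.8 kcal/mol. Over 90 counted steps of the class: a median correction of -3.5 kcal/mol, -4.6 kcal/mol to -2.7 kcal/mol for four in five; this step's correction lies inside that range. With only the electronic barrier of a further step in hand: take off 3.5 kcal/mol, keep 1.1 kcal/mol as margin; at least four of five counted steps lay inside. Here: 67.3 kcal/mol less 3.5 kcal/mol leaves 63.8 kcal/mol, against 63.0 kcal/mol computed: 0.8 kcal/mol apart, inside the margin.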